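Two bonds have to form in `CC[CH:3]=[C:5]=O.CCC=[C:4]=[O:6]>>CC/C=[C:4]1\[C@H:3](CC)[C:5](=O)[O:6]1`: C3-C4 and C5-O6. No bond has to break outright: C3-C5 drops to a single bond, and C4-O6 drops to a single bond. Before trusting any story about this, it pays to read the drawing with care. The two starting molecules are the same compound, `CCC=C=O`, and only the labels tell them apart. In one, C3 is the carbon that bears the ethyl group and a hydrogen, and C5 is the central carbon, doubly bonded to C3 and to its oxygen. In the other, C4 is the central carbon and O6 is its oxygen. Each new bond joins the two molecules: C3 meets C4, and C5 meets O6.

The product as drawn, `CC/C=[C:4]1/[O:6][C:5](=O)[C@H:3]1CC`, holds a four-membered ring. Going round it, the atoms are C3, C4, O6 and C5. C5 keeps its other oxygen as a carbonyl group, C3 keeps its ethyl group and its hydrogen, and C4 carries a double bond to a carbon outside the ring, the one bearing the second ethyl group. The drawing also fixes the configuration at C3 and the geometry of that outer double bond.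

As drawn, from left to right, this step is a [2+2] cycloaddition of two ketenes to a 4-alkylidene beta-lactone (the diketene type).

What has to be known now? How high is the climb, where on the path does the transition state lie, and do C3-C4 and C5-O6 form together or one after the other? The drawings answer none of these; each needs a number from the calculation.

Its terms come next. Unless something else is named, an energy here is an electronic energy at B3LYP-D3(BJ)/def2-SVP in the gas phase, and a barrier is counted from the complex of the two partners. The bond orders are of Wiberg's kind, in the IAO basis.

With those terms fixed, look at the two gaps that have to close, C3 to C4 and C5 to O6. 25% into the stretch of the path in which the bonds change, the electronic energy at B3LYP-D3(BJ)/def2-SVP in the gas phase stands at 20.2 kcal/mol above the complex of the two partners; C3-C4 is 1.96 Å long (bond order 0.37), C5-O6 is 2.71 Å long (0.06).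

What has to be checked next is the top of the climb: how high is it? The climb comes out as a barrier of 23.9 kcal/mol in electronic energy above the complex of the two partners at B3LYP-D3(BJ)/def2-SVP in the gas phase. Beside it stands a barrier of 24.2 kcal/mol in electronic energy above the complex of the two partners at ωB97M-V/def2-TZVP//B3LYP-D3(BJ)/def2-SVP in the gas phase.

And where does that top lie? The transition state lies at 45% of the stretch of the path in which the bonds change. Judged by how far the bond changes have come, the transition state is central.

That leaves the sequence. Do the two new bonds move as one, or does one run ahead of the other? Along the path C5-O6 lags behind C3-C4. How wide is the spacing between them along the stretch? C3-C4 reaches half of its change at 31% of the stretch of the path in which the bonds change, and C5-O6 reaches half of its change at 70% of that stretch.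

Both new bonds deserve a second look on the product side of the transition state, where the energy has to be read again. 74% into the stretch of the path in which the bonds change, the electronic energy at B3LYP-D3(BJ)/def2-SVP in the gas phase stands at 11.4 kcal/mol above the complex of the two partners; C3-C4 is 1.53 Å long (bond order 0.91), C5-O6 is 1.83 Å long (0.57). At 74% of that stretch the path is not yet at its end: the energy there lies 38.1 kcal/mol above the minimum at the product end of the path. The calculation gives a reaction energy of -26.7 kcal/mol in electronic energy between the minima at the two ends of the path at B3LYP-D3(BJ)/def2-SVP in the gas phase.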